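`CC(C)/[CH:6]=[CH:8]/[O:4][CH2:1]/[CH:3]=[CH:2]/C`

Six atoms carry all the change here: C6, C8, O4, C1, C3 and C2. In the starting ether `CC(C)/[CH:6]=[CH:8]/[O:4][CH2:1]/[CH:3]=[CH:2]/C` they already stand in a row, an enol ether end and a crotyl end joined through O4. C6 bears an isopropyl group and C2 bears a methyl group. To reach the aldehyde `CC(C)[C@H:6]([C@@H:2](C)[CH:3]=[CH2:1])[CH:8]=[O:4]`, C6-C2 forms and O4-C1 breaks. Around them the double bonds move over by one place: C8-O4 rises to a double bond, C1-C3 rises to a double bond, C6-C8 drops to a single bond and C3-C2 drops to a single bond. At the saddle point the six reacting atoms close up into a ring, and the optimised structure has it as a chair. C6 and C2 both end up as stereocentres.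

How high is the climb to that chair? And does the answer depend on which kind of energy is quoted for it? One saddle point can carry several barriers, each correct in its own terms.

A convention comes before any value: unless something else is named, an energy here is an electronic energy at ωB97M-V/def2-TZVP on geometries from B3LYP-D3(BJ)/def2-SVP in the gas phase, and a barrier is counted from the reactant at its lowest located minimum. For this rearrangement the calculation finds a barrier of 33.5 kcal/mol in electronic energy above the reactant at its lowest located minimum at ωB97M-V/def2-TZVP//B3LYP-D3(BJ)/def2-SVP in the gas phase.

That is the bare value, with the nuclei held still. Zero-point energy is the vibrational energy that a molecule keeps even in its lowest state, since its bonds never stop moving. On this correction, going from electronic energy to electronic energy with zero-point energy at B3LYP-D3(BJ)/def2-SVP in the gas phase lowers the barrier, counted from the reactant at its lowest located minimum, by 1.3 kcal/mol. The corrected climb comes out as a barrier of 32.2 kcal/mol in electronic energy with zero-point energy above the reactant at its lowest located minimum at ωB97M-V/def2-TZVP//B3LYP-D3(BJ)/def2-SVP in the gas phase.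

Next comes the thermal content. Here going from electronic energy to enthalpy at B3LYP-D3(BJ)/def2-SVP in the gas phase lowers the barrier, counted from the reactant at its lowest located minimum, by 1.8 kcal/mol, and the result is a barrier of 31.7 kcal/mol in enthalpy above the reactant at its lowest located minimum at ωB97M-V/def2-TZVP//B3LYP-D3(BJ)/def2-SVP in the gas phase.

What does the free energy make of it? In the harmonic treatment, going from electronic energy to free energy (harmonic, 1 atm) at B3LYP-D3(BJ)/def2-SVP in the gas phase moves the barrier, counted from the reactant at its lowest located minimum, by 0.1 kcal/mol, which counts as about the same. This leaves a barrier of 33.5 kcal/mol in free energy (harmonic, 1 atm) above the reactant at its lowest located minimum at ωB97M-V/def2-TZVP//B3LYP-D3(BJ)/def2-SVP in the gas phase.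

The soft vibrations can be handled in another way. With that treatment, going from electronic energy to free energy (low modes after Grimme, 1 atm) at B3LYP-D3(BJ)/def2-SVP in the gas phase moves the barrier, counted from the reactant at its lowest located minimum, by 0.4 kcal/mol, which counts as about the same, and the computed value is a barrier of 33.1 kcal/mol in free energy (low modes after Grimme, 1 atm) above the reactant at its lowest located minimum at ωB97M-V/def2-TZVP//B3LYP-D3(BJ)/def2-SVP in the gas phase.

The last choice is the standard state. One molecule goes in and one molecule stands at the saddle point. For the harmonic free energy the calculation then yields a barrier of 33.5 kcal/mol in free energy (harmonic, 1 M) above the reactant at its lowest located minimum at ωB97M-V/def2-TZVP//B3LYP-D3(BJ)/def2-SVP in the gas phase.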